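Seeing `C[CH:6](C)[CH2:5]/[N:3]=[CH:4]\[NH2:9]>>C[CH2:6]C.[H]/[N:9]=[CH:4]/[N:3]=[CH2:5]`, the forecaster mistook the step for a retro-ene fragmentation; it is a conjugate elimination, with the hydrogen going to a saturated carbon and not to the end of a double bond.

Let us read the drawing slowly before anyone reaches for a number. We start at the branched carbon C6, which carries two methyl groups and is bonded to the methylene carbon C5. C5 is joined to N3, N3 is doubly bonded to C4, and C4 carries the amino nitrogen N9 with its hydrogen H9. On the board we mark what has to change. C6-H9 forms, while N9-H9 and C6-C5 break. Around the chain, N9-C4 rises to a double bond, C4-N3 drops to a single bond and C5-N3 rises to a double bond. At the transition state the reacting atoms form a ring of six atoms. Two molecules leave the step: propane, `CCC`, and the open chain `[H]/N=C/N=C`.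

The forecaster reasoned that cleaving a strong carbon-carbon single bond in a neutral closed-shell molecule would set the height of the barrier. Having misclassified the step, it judged the barrier to be the sort that thermal retro-ene reactions would have when a carbon-carbon bond is severed and the hydrogen comes from a heteroatom. For the geometry, the forecaster expected C6-C5 to be stretched past its equilibrium length at the transition state, since it pictured bond cleavage as the difficult part. It expected N9-H9 to be moderately elongated, with H9 already engaging C6. The forecaster concluded that an endothermic step in which bond breaking dominates would have its transition state near the middle of the path.

With that on the board, we turn to the calculation. Now for the energies: energies are given in electronic energy at M06-2X/def2-TZVP//B3LYP-D3(BJ)/def2-SVP in the gas phase, unless something else is named, and a barrier is counted from the minimum at the reactant end of the path. We begin with the overall balance of the step, where the calculation gives a reaction energy in electronic energy between the minima at the two ends of the path at M06-2X/def2-TZVP//B3LYP-D3(BJ)/def2-SVP in the gas phase that comes to 26.7 kcal/mol. For the climb itself we write down a 69.9 kcal/mol barrier in electronic energy above the minimum at the reactant end of the path at M06-2X/def2-TZVP//B3LYP-D3(BJ)/def2-SVP in the gas phase. The blind forecast of 52.0 kcal/mol for the barrier in electronic energy above the minimum at the reactant end of the path at M06-2X/def2-TZVP//B3LYP-D3(BJ)/def2-SVP in the gas phase was 17.9 kcal/mol too low.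

Now we take the three bonds that form or break one at a time, beginning with the carbon-carbon bond. The optimised structures have C6-C5 measuring 1.54 Å at the reactant end of the path and C6-C5 measuring 2.36 Å at the transition state. On this distance, the forecast of 2.15 Å for C6-C5 was 0.21 Å too short. The bond to the migrating hydrogen has N9-H9 measuring 1.01 Å at the reactant end of the path and N9-H9 measuring 1.31 Å at the transition state. The forecast of 1.30 Å for N9-H9 was 0.01 Å too short, which counts as a hit. On the forming side we read C6-H9 measuring 1.42 Å and C6-H9 measuring 1.10 Å at the product end of the path.

Lengths are one measure, and for the electrons we need another: the bond orders are of Wiberg's kind, in the IAO basis and the charges are IAO charges, at B3LYP-D3(BJ)/def2-SVP. The saddle point carries a C6-H9 bond order of 0.41 at the transition state, an N9-H9 bond order of 0.45 and a C6-C5 bond order of 0.32. Around the chain stand an N9-C4 bond order of 1.53, a C4-N3 bond order of 1.38 and a C5-N3 bond order of 1.52.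

Then we look at where the electrons sit, atom by atom, comparing each atom at the two places on the path. C6, which receives the hydrogen, carries -0.07 e on C6 at the reactant end of the path and -0.25 e on C6 at the transition state. Its partner across the breaking bond, C5, carries -0.13 e on C5 at the reactant end of the path and -0.07 e on C5 at the transition state. The hydrogen in transit has 0.26 e on H9 at the reactant end of the path and 0.21 e on H9 at the transition state. N9, which gives it up, has -0.49 e on N9 at the reactant end of the path and -0.45 e on N9 at the transition state.

How far has each bond come? C6-H9 has made 44% of its change in bond order, and N9-H9 has made 51% of its change in bond order. C6-C5 has made 68% of its change in bond order. C6-C5 is further along than C6-H9 at the transition state, and C6-C5 is further along than N9-H9 at the transition state. On average the three forming and breaking bonds stand at 54% of their change in bond order at the transition state, with a synchronicity of 0.87 at the transition state. Along the whole route, the path has a single stage. As for where the saddle point lies, the blind forecast that the transition state would be central holds: the saddle point is central.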